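`[Rh+2:5]<-1<-2<-3<-4([O:3]C(=[O:1])C)(<-[cH]5[cH]4[cH-]3[cH]2[cH]51)<-[n:6]1c(-c2[cH:4]cccc2)ccc2c1CCCC2=O`

Through this step N6 and O3 both stay on Rh5, and the ring carrying the ketone stays fused to the pyridine, with the aryl group on the other carbon beside N6.

`[Rh+2:5]<-1<-2<-3<-4([O:3]C(=[O:1])C)(<-[cH]5[cH]4[cH-]3[cH]2[cH]51)<-[n:6]1c(-c2[cH:4]cccc2)ccc2c1CCCC2=O>>[Rh+2:5]<-1<-2<-3<-45(<-[cH]6[cH-]1[cH]4[cH]3[cH]62)(<-[O:3]=C([OH:1])C)<-[n:6]1c(-c2[c:4]5cccc2)ccc2C(CCCc21)=O`

What happens here is a carbon-hydrogen cleavage at rhodium in which a bound carboxylate takes the hydrogen. By the drawing, Rh5-C4 and H4-O1 form, and C4-H4 breaks. In the starting complex Rh5 bears cyclopentadienyl and acetate. At the start C4 touches Rh5, although the drawing gives no bond. An arrow shows a ligand atom that lends electrons to the metal, and arrows from neighbouring carbons stand for one side-on hold. The system carries one positive charge in all, and the counterion was left out. The energies and geometries stem from OrbMol v2 (a neural network potential).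

The forecaster, who had the drawing, the type of step and a note on the start and no number, judged Rh5 a cationic, electron-poor centre, left more electrophilic by a small, unsubstituted cyclopentadienyl ring that donated less than a permethylated ring. It saw acetate held through O3, with the free carbonyl oxygen O1 ready as an internal base, and it took the start for pre-organised, with N6 already bound, C4 already touching Rh5 and much of the rotation cost paid, and therefore looked for a concerted proton shuttle over a modest barrier. The fused ketone-bearing ring beside N6 made the pyridine doubly ortho-substituted, which it thought crowded the metal and strained the closing metallacycle, lifting the barrier a little, while the remote ketone counted for little electronically. For the energy of the step it weighed a strong rhodium-aryl bond gained against the anionic hold of oxygen on rhodium lost in a gas-phase cation, with neutral acetic acid staying on through O3. It settled on a step near thermoneutral and slightly downhill. At the saddle point it pictured the metal-carbon bond nearly formed and the moving hydrogen about midway.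

OrbMol v2 aims to copy ωB97M-V/def2-TZVPD, and a small network trained at this level on similar steps corrected the electronic energies. Electronic energies hold no zero-point energy, and a hydrogen moves in this step. Barriers count from the starting form, as gas-phase electronic energy. The step passes over an activation barrier of 5.4 kcal/mol. The barrier comes from one initial conformer. The barrier starts from the form with one free carboxylate arm, not from the chelate. On the barrier the forecaster gave 11.0 kcal/mol, which is 5.6 kcal/mol too high. The second minimum sits 14.3 kcal/mol below the first. For the end minus the start the forecast stood at -2.0 kcal/mol, 12.3 kcal/mol too high.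

The ring at the top runs through Rh5, O3, the acetate carbon, O1, H4 and C4. The angle C4-H4-O1 is 167° at the top. At the top the angle O3-Rh5-C4 comes to 101°. At the top the angle N6-Rh5-C4 is 78°, at the finish 79°. Rh5-O3 is 2.03 Å at the outset, 2.07 Å at the top and 2.14 Å at the finish. At the top H4-O1 is 1.40 Å, at the finish 0.98 Å. At the outset C4-H4 is 1.09 Å, at the top 1.27 Å. The guess for C4-H4 in the transition structure, 1.35 Å, lay 0.08 Å too long. At the top Rh5-C4 stands at 2.20 Å; it is 2.48 Å at the outset and 2.02 Å at the finish. The guess for Rh5-C4 at the saddle, 2.14 Å, was 0.06 Å too short.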